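`C[C:8](=[O:3])[N:4](C)[SiH2:9]c1ccccc1`

A methyl group sits on the carbonyl carbon C8 and a second methyl group on the nitrogen N4, and the silicon Si9, bonded to N4, carries a phenyl ring and two hydrogens. The step as drawn is `C[C:8](=[O:3])[N:4](C)[SiH2:9]c1ccccc1>>C/[C:8]([O:3][SiH2:9]c1ccccc1)=[N:4]\C`. The step drawn here, read from left to right, is a 1,3-shift of a silyl group from nitrogen to oxygen. The reactant `C[C:8](=[O:3])[N:4](C)[SiH2:9]c1ccccc1` is an amide with a silyl group on its nitrogen: N4 has three neighbours, namely C8, Si9 and a methyl carbon. C8 also has three neighbours: O3 through a double bond, N4 through a single bond, and the carbon of its methyl group. O3 is a terminal oxygen, bonded to C8 alone. Si9 has four neighbours: N4, one carbon of the phenyl ring and the two hydrogens. The reacting atoms form the chain O3, C8, N4, Si9, and the two ends of this chain are the atoms that become bonded. Reactant and product are isomers, and neither carries a formal charge on any atom. Four bonds change in this chain. Si9-N4 breaks and Si9-O3 forms. N4-C8 rises to a double bond, and C8-O3 drops to a single bond. Si9 keeps its phenyl ring and its two hydrogens, and both methyl groups stay on the atoms that bear them in the reactant. In the product `C/[C:8]([O:3][SiH2:9]c1ccccc1)=[N:4]\C`, O3 links C8 to Si9, and N4, bearing its methyl group, is bound to C8 through the new double bond. Gas phase, electronic energies, barriers from the reactant at its lowest located minimum; the geometries come from B3LYP-D3(BJ)/def2-SVP. From B3LYP/def2-SVP to B3LYP-D3(BJ)/def2-SVP this step's barrier goes from 14.0 kcal/mol to 14.3 kcal/mol: by +0.3 kcal/mol. The class's own record, 77 steps computed alike: a median move of +1.0 kcal/mol, eight of ten from +0.5 kcal/mol to +1.5 kcal/mol: this step lies under the lower end of that span. A next step of this class computed alike: its barrier at B3LYP/def2-SVP plus the class's median, give or take 0.5 kcal/mol, is what to expect at B3LYP-D3(BJ)/def2-SVP: it held in eight of ten or more of these steps. On this step itself 14.0 kcal/mol with the median added gives 15.0 kcal/mol, 0.7 kcal/mol from the 14.3 kcal/mol at B3LYP-D3(BJ)/def2-SVP: outside that allowance.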